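`C1CC1[C:7]([CH:5]=[CH2:3])=[CH2:4].C=C[CH:2]=[O:9]`

Let us draw the ring of atoms in which the bonds change: C2, C4, C7, C5, C3 and O9, six reacting atoms closed into a ring at the saddle point, in the endo arrangement. The diene is `C1CC1[C:7]([CH:5]=[CH2:3])=[CH2:4]`, with a cyclopropyl group on C7. Its partner is `C=C[CH:2]=[O:9]`, and here it is the carbonyl group of that molecule that reacts, while its vinyl group stays on C2 as a spectator.

We read the changes off the drawing. C4-C2 forms and C3-O9 forms. C4-C7 drops to a single bond and C5-C3 drops to a single bond, while C7-C5 rises to a double bond. C2-O9 drops to a single bond. What we end with is `C=C[C@@H:2]1[CH2:4][C:7](C2CC2)=[CH:5][CH2:3][O:9]1`, a six-membered ring with one oxygen in it, the vinyl group still on C2 and the cyclopropyl group still on C7.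

Now we need a convention for the energies: barriers are counted from the separated molecules; unless something else is named they are given in electronic energy, in the gas phase, at B3LYP-D3(BJ)/def2-SVP. The saddle point and the minima on both sides were optimised at that level, and each other level is a single point on those structures.

What is open? How high is the barrier at the level of the geometries? What do the three other levels give for this same saddle point? And by how much does each differ from the starting value?

We take the levels one name after another. In the calculation, on the geometries optimised at B3LYP-D3(BJ)/def2-SVP, the saddle point's and those of the minima on both sides, the barrier in electronic energy above the separated molecules in the gas phase comes to 20.0 kcal/mol at B3LYP-D3(BJ)/def2-SVP, 23.4 kcal/mol at B3LYP-D3(BJ)/def2-TZVP, 22.0 kcal/mol at M06-2X/6-31G(d) and 26.4 kcal/mol at ωB97X-D/def2-TZVP.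

Then the reaction energies, in the same order. At the geometries' own level we find a reaction energy in electronic energy between the separate, relaxed molecules of the two sides at B3LYP-D3(BJ)/def2-SVP in the gas phase that comes to -23.4 kcal/mol. Next on the board goes a reaction energy in electronic energy between the separate, relaxed molecules of the two sides at B3LYP-D3(BJ)/def2-TZVP//B3LYP-D3(BJ)/def2-SVP in the gas phase that comes to -17.1 kcal/mol. Below it we write a reaction energy in electronic energy between the separate, relaxed molecules of the two sides at M06-2X/6-31G(d)//B3LYP-D3(BJ)/def2-SVP in the gas phase that comes to -29.9 kcal/mol. The fourth entry is a reaction energy in electronic energy between the separate, relaxed molecules of the two sides at ωB97X-D/def2-TZVP//B3LYP-D3(BJ)/def2-SVP in the gas phase that comes to -23.6 kcal/mol.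

Now the shifts of the barrier. Set against B3LYP-D3(BJ)/def2-SVP, B3LYP-D3(BJ)/def2-TZVP//B3LYP-D3(BJ)/def2-SVP raises the barrier, counted from the separated molecules, by 3.4 kcal/mol, both in electronic energy in the gas phase. Set against B3LYP-D3(BJ)/def2-SVP, M06-2X/6-31G(d)//B3LYP-D3(BJ)/def2-SVP raises the barrier, counted from the separated molecules, by 1.9 kcal/mol, both in electronic energy in the gas phase. Set against B3LYP-D3(BJ)/def2-SVP, ωB97X-D/def2-TZVP//B3LYP-D3(BJ)/def2-SVP raises the barrier, counted from the separated molecules, by 6.4 kcal/mol, both in electronic energy in the gas phase.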